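`FC(F)(F)[C:7](=[N+:2]=[N-:3])/[CH:9]=[N:4]/c1ccoc1`

The one bond that has to be made is N4-N3, which joins the imine nitrogen N4 to the terminal nitrogen N3 of the diazo group: `FC(F)(F)[C:7](=[N+:2]=[N-:3])/[CH:9]=[N:4]/c1ccoc1>>FC(F)(F)[c:7]1[n:2][n:3][n:4](-c2ccoc2)[cH:9]1`. The step drawn here, read from left to right, is a ring closure of an alpha-diazoimine to a 1,2,3-triazole. Throughout, bond orders are Wiberg bond orders in the IAO basis and charges are IAO charges.

In the reactant `[N-:3]=[N+:2]=[C:7](/[CH:9]=[N:4]/c1ccoc1)C(F)(F)F`, C7 carries the trifluoromethyl group and is bonded to N2 of the diazo group and to C9, while C9 is doubly bonded to N4, and N4 carries the furan ring. The atoms N3, N2, C7, C9 and N4 form an open chain whose two ends are N3 and N4, so the new bond closes a ring. The triazole ring of `FC(F)(F)[c:7]1[cH:9][n:4](-c2ccoc2)[n:3][n:2]1` is five-membered. There the furan ring stands on N4 and the trifluoromethyl group on C7, and C9 keeps its hydrogen. Read with localised bonds, C9-C7 gains double-bond character, and N4-C9 and C7-N2 each drop to a single bond. N2 and N3 remain bonded to each other on both sides of the drawing, and C7 remains bonded to N2.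

Three matters are open here: the height of the barrier, the place of the transition state on the path, and the course of N4-N3 along it. What follows is electronic energy at B3LYP-D3(BJ)/def2-SVP in the gas phase, with each barrier counted from the minimum at the reactant end of the path, wherever nothing else is named.

How high is the barrier to forming N4-N3? The calculation finds a barrier that comes to 6.5 kcal/mol in electronic energy above the minimum at the reactant end of the path at B3LYP-D3(BJ)/def2-SVP in the gas phase, set beside a barrier that comes to 8.9 kcal/mol in electronic energy above the minimum at the reactant end of the path at ωB97M-V/def2-TZVP//B3LYP-D3(BJ)/def2-SVP in the gas phase. Where does the transition state lie? The transition state is reached at 32% of the stretch of the path in which the bonds change. And how far has the bond change come at that point? Judged by how far the bond change has come at the transition state, 21% (under 40% early, over 60% late), the transition state is early; the per cent of the stretch says where it lies on the way, which is another measure. The path runs in two stages through a single transition state, with no minimum between them.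

The atoms to look at next are N4 and N3. Once 50% of the stretch of the path in which the bonds change lies behind, the electronic energy at B3LYP-D3(BJ)/def2-SVP in the gas phase has come to 5.8 kcal/mol above the minimum at the reactant end of the path; N4-N3 measures 2.06 Å (bond order 0.47). At which place in the stretch is N4-N3 half changed? N4-N3 is half changed at 64% of the stretch of the path in which the bonds change. A further look at N4 and N3 completes the account of this bond. Once 97% of the stretch of the path in which the bonds change lies behind, the electronic energy at B3LYP-D3(BJ)/def2-SVP in the gas phase has come to 10.4 kcal/mol below the minimum at the reactant end of the path; N4-N3 measures 1.46 Å (bond order 1.11). From the point at 97% of that stretch the energy has 7.7 kcal/mol yet to fall to the minimum at the product end of the path. The step as drawn carries a reaction energy of -18.1 kcal/mol in electronic energy between the minima at the two ends of the path at B3LYP-D3(BJ)/def2-SVP in the gas phase.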